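The step `O=[N+]([O-])c1cccc([C:9]([CH2:8][O:7][CH:4]=[CH2:5])=[CH2:1])c1>>O=[N+]([O-])c1cccc([C:9](=[CH2:8])[CH2:1][CH2:5][CH:4]=[O:7])c1` starts from a molecule in which C9 carries a benzene ring with a nitro group meta to it. C9 is also bonded to two carbons: C1, a methylene end joined to C9 by a double bond, and C8, a methylene group that carries O7. O7 links C8 to C4, and C4 bears one hydrogen and a double bond to C5, the second methylene end. Apart from hydrogens, the aryl ring is the only group on the reacting atoms, and it stands on C9, the atom flanked by C1 and C8.

As drawn, from left to right, this step is a Claisen-type [3,3]-sigmatropic rearrangement of an allyl vinyl or allyl aryl ether, sulfide or amine.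

Reading the two sides against each other, C5-C1 forms and O7-C8 breaks. C4-O7 rises to a double bond, and C8-C9 rises to a double bond, while C5-C4 and C9-C1 each drop to a single bond. C4 ends as the carbon of an aldehyde. At the saddle point the reacting atoms form a ring of six atoms, lying roughly as in the boat form of cyclohexane.

How high is the barrier to this saddle point? How far does that number differ from one level to another on the same structures? And what does each level give for the step as a whole?

The level is B3LYP-D3(BJ)/def2-SVP in the gas phase, the energies are given in electronic energy and a barrier is counted from the reactant at its lowest located minimum, unless something else is named. The saddle point and the minima on both sides were optimised at B3LYP-D3(BJ)/def2-SVP; every other level named below is a single point on those geometries. On these structures the reaction faces a 29.4 kcal/mol barrier at B3LYP-D3(BJ)/def2-SVP in the gas phase, in electronic energy, above the reactant at its lowest located minimum. A single point with a second basis set gives a 28.0 kcal/mol barrier at B3LYP-D3(BJ)/def2-TZVP//B3LYP-D3(BJ)/def2-SVP in the gas phase, in electronic energy, above the reactant at its lowest located minimum. A second functional on the original basis set gives a 32.2 kcal/mol barrier at PBE0-D3(BJ)/def2-SVP//B3LYP-D3(BJ)/def2-SVP in the gas phase, in electronic energy, above the reactant at its lowest located minimum. Next comes a 36.0 kcal/mol barrier at M06-2X/def2-TZVP//B3LYP-D3(BJ)/def2-SVP in the gas phase, in electronic energy, above the reactant at its lowest located minimum. The last single point gives a 34.8 kcal/mol barrier at ωB97M-V/def2-TZVP//B3LYP-D3(BJ)/def2-SVP in the gas phase, in electronic energy, above the reactant at its lowest located minimum.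

The other end of the path carries numbers of its own. The step as a whole comes with a reaction energy of -17.2 kcal/mol at B3LYP-D3(BJ)/def2-SVP in the gas phase, in electronic energy, between the reactant and the product, each at its lowest located minimum. The single points then give a reaction energy of -16.9 kcal/mol at B3LYP-D3(BJ)/def2-TZVP//B3LYP-D3(BJ)/def2-SVP in the gas phase, in electronic energy, between the reactant and the product, each at its lowest located minimum and a reaction energy of -18.7 kcal/mol at PBE0-D3(BJ)/def2-SVP//B3LYP-D3(BJ)/def2-SVP in the gas phase, in electronic energy, between the reactant and the product, each at its lowest located minimum. The remaining two give a reaction energy of -15.0 kcal/mol at M06-2X/def2-TZVP//B3LYP-D3(BJ)/def2-SVP in the gas phase, in electronic energy, between the reactant and the product, each at its lowest located minimum and a reaction energy of -17.6 kcal/mol at ωB97M-V/def2-TZVP//B3LYP-D3(BJ)/def2-SVP in the gas phase, in electronic energy, between the reactant and the product, each at its lowest located minimum.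

How far does each barrier stand from the one at the geometry's own level? With the basis set changed, from B3LYP-D3(BJ)/def2-SVP to B3LYP-D3(BJ)/def2-TZVP//B3LYP-D3(BJ)/def2-SVP the barrier, counted from the reactant at its lowest located minimum, falls by 1.4 kcal/mol; both barriers are in electronic energy in the gas phase. With the second functional on the original basis set, from B3LYP-D3(BJ)/def2-SVP to PBE0-D3(BJ)/def2-SVP//B3LYP-D3(BJ)/def2-SVP the barrier, counted from the reactant at its lowest located minimum, rises by 2.8 kcal/mol; both barriers are in electronic energy in the gas phase. For the next single point, from B3LYP-D3(BJ)/def2-SVP to M06-2X/def2-TZVP//B3LYP-D3(BJ)/def2-SVP the barrier, counted from the reactant at its lowest located minimum, rises by 6.6 kcal/mol; both barriers are in electronic energy in the gas phase. For the last one, from B3LYP-D3(BJ)/def2-SVP to ωB97M-V/def2-TZVP//B3LYP-D3(BJ)/def2-SVP the barrier, counted from the reactant at its lowest located minimum, rises by 5.4 kcal/mol; both barriers are in electronic energy in the gas phase.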